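The groups at the reacting atoms can be read straight off the drawing: `Fc1ccccc1[C:3]#[N+:7][O-:2].C[C:1](F)=[CH2:8]>>C[C@@:1]1(F)[C:3](c2ccccc2F)=[N:7][O:2][CH2:8]1`. As drawn, from left to right, this step is a 1,3-dipolar cycloaddition of a nitrile oxide to an alkene. In the nitrile oxide `[O-:2][N+:7]#[C:3]c1ccccc1F`, C3 carries a phenyl ring with a fluorine ortho to C3. C3 is triple-bonded to N7, which carries the formal plus charge, and N7 is joined to O2, which carries the formal minus charge. The alkene `[CH2:8]=[C:1](C)F` has two unlike ends: C1 bears a fluorine and a methyl group, and C8 is a methylene end with two hydrogens. Two bonds form: C3-C1 joins the nitrile oxide carbon to the substituted alkene carbon, and O2-C8 joins the oxygen to the methylene end. C1-C8 drops to a single bond. In the product `C[C@:1]1(F)[CH2:8][O:2][N:7]=[C:3]1c1ccccc1F`, the atoms C1, C3, N7, O2 and C8 make up one ring, C1 is a stereocentre, C3-N7 is drawn as a double bond, and N7 and O2 carry no formal charge. All barriers rest on electronic energies from B3LYP-D3(BJ)/def2-SVP; the zero of every barrier is the separated molecules; the geometries are those optimised in the gas phase, and a solvent model enters by single-point energies on them. For this step a barrier of 13.7 kcal/mol in the gas phase stands beside one of 15.4 kcal/mol in a conductor-like polarizable continuum model of acetonitrile; that makes a shift of +1.7 kcal/mol. Among the steps counted for the class, 1,540 in all, the median of the shifts is +1.6 kcal/mol, and +0.8 kcal/mol to +3.0 kcal/mol is the span of eight in ten; this step belongs to those counted and lies within that span. As for a further step of this class, the barrier in the gas phase plus 1.6 kcal/mol serves as the estimate of the one in the conductor-like model of acetonitrile, in most cases within 1.4 kcal/mol, the span's greatest distance from the median; the margin is on the shift alone, not on how true the continuum model is; more than half of the median shift is margin here (1.4 kcal/mol of 1.6 kcal/mol): the direction carries to a further step, the size much less so. For the step at hand, 13.7 kcal/mol plus 1.6 kcal/mol gives 15.3 kcal/mol, and the calculation in the conductor-like model of acetonitrile has 15.4 kcal/mol; the gap, 0.1 kcal/mol, lies inside the margin; without the 1.6 kcal/mol of the rule the gap is 1.7 kcal/mol.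

How often such an estimate holds was counted on some computed cases of the class; for further cases it may hold less often.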